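Look first at the ring partner, `CO[C:9]1=[CH:5]CCC1=O`, and put your finger on its double bond. C9 carries the methoxy group and stands next to the ketone carbon. C5, the other end of the double bond, carries one hydrogen and is joined to a ring methylene. Now take the other partner, `[CH:2]#[N+:8][S-:1]`: C2 is triply bonded to N8, N8 carries a formal positive charge, and S1 on N8 carries a formal negative charge.

What has to happen between them? Here is the reaction for the hydrogen member, with the reacting atoms labelled: `[CH:2]#[N+:8][S-:1].CO[C:9]1=[CH:5]CCC1=O>>CO[C@:9]12C(=O)CC[C@H:5]1[CH:2]=[N:8][S:1]2`. Two new bonds form, C2-C5 and S1-C9. C5-C9 drops to a single bond, and C2-N8, drawn triple in the reactant, is drawn double in the product. The product carries a new five-membered ring with sulfur and nitrogen in it, fused to the old ring.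

What differs from member to member? The ring partner is the same in all four, and the varied group sits right on a reacting atom, C2. The hydrogen member has a bare hydrogen there, `C[C:2]#[N+:8][S-:1]` puts a methyl group on C2, `FC(F)[C:2]#[N+:8][S-:1]` a difluoromethyl group, and `N#CC[C:2]#[N+:8][S-:1]` a cyanomethyl group. Sort them by what you can see. The hydrogen member stands alone, with no carbon on C2. The other three all attach a carbon to C2. In the methyl member that carbon carries three hydrogens, in the difluoromethyl member it carries two fluorines, and in the cyanomethyl member it is a methylene carrying the cyano group.

What would you forecast from these drawings alone? The forecaster mistook C2 for the nucleophilic end of the dipole, which in a nitrile sulfide is the sulfur. On that premise, it expected that groups drawing density away from C2 would slow the attack on C5, and that groups releasing density would help. It thought that a bare hydrogen would cost least in bending and would withdraw nothing, and it expected that member to have the lowest barrier. The forecaster judged that methyl would come next because it would release some density yet add some distortion cost. It expected cyanomethyl above methyl because that group would withdraw through the methylene. On the same premise, the forecaster expected the highest barrier for difluoromethyl because two fluorines next to C2 would depress the nucleophilicity of C2 the most.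

Now to the calculation. Barriers are counted from the separated molecules; unless something else is named they are given in electronic energy, in the gas phase, at ωB97M-V/def2-TZVP//B3LYP-D3(BJ)/def2-SVP. The blind forecast that the barriers would rise in the order the hydrogen member, the methyl member, the cyanomethyl member and the difluoromethyl member does not hold: in rising order of the barrier in electronic energy above the separated molecules at ωB97M-V/def2-TZVP//B3LYP-D3(BJ)/def2-SVP in the gas phase: the difluoromethyl member, 3.3 kcal/mol; the cyanomethyl member, 4.7 kcal/mol; the hydrogen member, 7.7 kcal/mol, and the methyl member, 8.3 kcal/mol, about the same. That ladder of barriers covers a range of 5.0 kcal/mol between the lowest and the highest value of the barrier in electronic energy above the separated molecules at ωB97M-V/def2-TZVP//B3LYP-D3(BJ)/def2-SVP in the gas phase in the series.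

Which other quantity moves from member to member? Two words need defining: by bond order is meant the Wiberg bond order in the IAO basis, by charge the IAO charge, at B3LYP-D3(BJ)/def2-SVP. Take the reacting carbon that bears the varied group: in rising order of the charge on C2 at the transition state: the hydrogen member, -0.05 e; the difluoromethyl member, 0.05 e; the cyanomethyl member, 0.10 e; the methyl member, 0.13 e. Does the charge on C2 go along with the barrier here?

Among the four members, in three of the five pairs that differ in both, the lower barrier in electronic energy above the separated molecules at ωB97M-V/def2-TZVP//B3LYP-D3(BJ)/def2-SVP in the gas phase goes with the more negative charge on C2 at the transition state, in the other two with the more positive: the two do not go one way together.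

Now leave the charges and look at the new bonds. Where on the path does the saddle point lie? The transition state is early in all four members. C2-C5 has made 28% of its change in bond order at the transition state of the hydrogen member, and S1-C9 has made 12% of its change in bond order. At the transition state of the hydrogen member, S1-C9 is less advanced than C2-C5. Turn to the methyl member: C2-C5 has made 30% of its change in bond order at the transition state of the methyl member, and S1-C9 has made 14% of its change in bond order. At the transition state of the methyl member, S1-C9 is less advanced than C2-C5. For the difluoromethyl member, C2-C5 has made 23% of its change in bond order at the transition state of the difluoromethyl member, and S1-C9 has made 9% of its change in bond order. With the cyanomethyl member, C2-C5 has made 26% of its change in bond order at the transition state of the cyanomethyl member, and S1-C9 has made 11% of its change in bond order.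

Last of all, set the products beside their reactants: in rising order of the reaction energy in electronic energy between the separate, relaxed molecules of the two sides at ωB97M-V/def2-TZVP//B3LYP-D3(BJ)/def2-SVP in the gas phase: the difluoromethyl member, -55.2 kcal/mol; the cyanomethyl member, -53.2 kcal/mol; the hydrogen member, -46.9 kcal/mol; the methyl member, -44.6 kcal/mol. Does the reaction energy go along with the barrier here?

Among the four members, in every pair that differs in both, the lower barrier in electronic energy above the separated molecules at ωB97M-V/def2-TZVP//B3LYP-D3(BJ)/def2-SVP in the gas phase goes with the lower reaction energy between the separate, relaxed molecules of the two sides.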